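The bonds to be broken in `CC[C@]1(C(=O)OC)C[C@H:7]2[C:1](=O)[O:2][C@@H:6]1[CH:8]=[CH:9]2>>O=[C:1]=[O:2].CC[C@]1(C(=O)OC)C[CH:7]=[CH:9][CH:8]=[CH:6]1` are C7-C1 and C6-O2, and no bond forms between atoms that start unbonded. As drawn, from left to right, this step is a retro-Diels-Alder loss of carbon dioxide from the bicyclic adduct of a 2-pyrone and an alkene. The reactant `CC[C@]1(C(=O)OC)C[C@@H:7]2[CH:9]=[CH:8][C@H:6]1[O:2][C:1]2=O` is a bicycle whose bridgehead carbons C6 and C7 each carry one hydrogen and are linked by three bridges of two atoms each. One bridge is the lactone link, with O2 on C6 and C1 on C7, and C1 also carries a carbonyl oxygen. The second bridge is the double bond between C8, attached to C6, and C9, attached to C7. The third runs from C7 through a methylene carbon to the ring carbon attached to C6, and that ring carbon bears an ethyl group and a methyl ester group. Any two of the bridges close a six-membered ring with C6 and C7. Loss of C7-C1 and C6-O2 removes the lactone bridge as one molecule, `O=[C:1]=[O:2]`, in which O2-C1 rises to a double bond. The ring left behind is `CC[C@@]1(C(=O)OC)[CH:6]=[CH:8][CH:9]=[CH:7]C1`, a six-membered carbocycle. In it, C7-C9 rises to a double bond, C8-C6 rises to a double bond, and C9-C8 drops to a single bond. The atoms C7, C9, C8 and C6 now form a conjugated diene, flanked by the methylene carbon on one end and the ester-bearing carbon on the other. C6 and C7 are stereocentres in the reactant, and in the product each is a doubly bonded ring carbon with one hydrogen. The level is B3LYP-D3(BJ)/def2-SVP throughout, and the kind of energy is electronic; barriers are heights above the reactant at its lowest located minimum; the structures are the gas-phase ones throughout, and a solvent model is laid on them in single-point calculations. This step has a barrier of 30.0 kcal/mol in a conductor-like polarizable continuum model of acetonitrile and one of 30.4 kcal/mol in the SMD (solvation model based on density) continuum model of acetonitrile, and the shift is +0.4 kcal/mol. With 400 steps of this class counted, the same change of model shifts the barrier by +0.3 kcal/mol in the median, and by +0.1 kcal/mol to +0.4 kcal/mol in eight of ten; this step is one of the counted; it lies at the upper edge of that span. If a further step of this class is in question, add 0.3 kcal/mol to the value in the conductor-like model of acetonitrile, and the result estimates that step's barrier in the SMD model of acetonitrile, plus or minus 0.2 kcal/mol, the span's greatest distance from the median; no error of a continuum model is in that margin, only the spread of the shift; the margin of this class is larger than half of its median shift (0.2 kcal/mol against 0.3 kcal/mol): in eight of ten counted steps the barrier shifts the same way, by +0.1 kcal/mol at one end and +0.4 kcal/mol at the other. With this step's own numbers the rule reads 30.0 kcal/mol plus 0.3 kcal/mol, or 30.3 kcal/mol, and the calculation in the SMD model of acetonitrile has 30.4 kcal/mol, so that 0.1 kcal/mol lies between the two, inside the margin; had nothing been added, 0.4 kcal/mol would lie between the two. On the same geometries the more reliable ωB97M-V/def2-TZVP puts this step's gas-phase barrier 7.3 kcal/mol higher than B3LYP-D3(BJ)/def2-SVP does.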